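`c1ccc([N-:3][N+:5]#[CH:4])cc1.CO/[CH:1]=[CH:6]/C`

Let us put on the board the two bonds we have to make, C4-C6 and N3-C1, together with the reaction as drawn: `c1ccc([N-:3][N+:5]#[CH:4])cc1.CO/[CH:1]=[CH:6]/C>>CO[C@@H:1]1[N:3](c2ccccc2)[N:5]=[CH:4][C@H:6]1C`. As drawn, from left to right, this step is a 1,3-dipolar cycloaddition of a nitrile imine to an alkene.

Take the left side atom by atom. In `[CH:4]#[N+:5][N-:3]c1ccccc1`, N3 carries the phenyl group and the formal negative charge, N5 next to it carries the formal positive charge, and C4 is the terminal carbon, with one hydrogen on it and a triple bond drawn to N5. In `C/[CH:6]=[CH:1]/OC`, C1 carries the methoxy group, C6 carries the methyl group, and the two share a double bond.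

Now the right side, `CO[C@H:1]1[C@H:6](C)[CH:4]=[N:5][N:3]1c1ccccc1`. C4 is joined to C6 and N3 to C1, so a ring of five atoms closes, made up of C1, N3, N5, C4 and C6. None of the bonds is drawn as breaking. C6-C1 drops to a single bond, and C4-N5 is drawn double on the right where it is drawn triple on the left. The substituents stay where they are: N3 keeps the phenyl group, C1 the methoxy group, C6 the methyl group and C4 its hydrogen.

We need two conventions on the board before we turn to the path. Here the level is B3LYP-D3(BJ)/def2-SVP in the gas phase, energies are told in electronic energy and a barrier is measured from the complex of the two partners, save where something else is named. By bond order is meant the Wiberg bond order in the IAO basis, by charge the IAO charge.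

Where on the path does the transition state lie? The transition state comes at 23% of the stretch of the path in which the bonds change. At that place we look at the atoms C4, C6, N3 and C1: 23% of the way along the stretch of the path in which the bonds change, the electronic energy at B3LYP-D3(BJ)/def2-SVP in the gas phase lies 11.0 kcal/mol above the complex of the two partners; C4-C6 measures 2.29 Å (bond order 0.26), N3-C1 measures 2.56 Å (0.15).

How high is the barrier? The calculation finds a barrier of 11.0 kcal/mol at B3LYP-D3(BJ)/def2-SVP in the gas phase, in electronic energy, above the complex of the two partners. Beside it we write a barrier of 14.3 kcal/mol at ωB97M-V/def2-TZVP//B3LYP-D3(BJ)/def2-SVP in the gas phase, in electronic energy, above the complex of the two partners.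

And in terms of bond order, does this transition state count as early or late? At the transition state the two forming bonds stand, on average, at 21% of their change in bond order; under 40% counts as early and over 60% as late, so it is early; the per cent of the stretch measures something else, the place on the way.

Do C4-C6 and N3-C1 change together, or one after the other? Along the path N3-C1 lags behind C4-C6. At what place on the path does each of the two reach the midpoint of its change? C4-C6 has made half of its change by 35% of the stretch of the path in which the bonds change, and N3-C1 has made half of its change by 61% of that stretch. The path has a single stage.

Then we look at C4-C6 and N3-C1 once more: 76% of the way along the stretch of the path in which the bonds change, the electronic energy at B3LYP-D3(BJ)/def2-SVP in the gas phase lies 27.2 kcal/mol below the complex of the two partners; C4-C6 measures 1.53 Å (bond order 0.96), N3-C1 measures 1.96 Å (0.63). At 76% of that stretch the path is not yet at its end: the energy there lies 30.8 kcal/mol above the minimum at the product end of the path. The calculation gives a reaction energy of -58.0 kcal/mol at B3LYP-D3(BJ)/def2-SVP in the gas phase, in electronic energy, between the minima at the two ends of the path.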